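The bonds to be made and broken in `C/[CH:5]=[CH:7]/[CH2:2][O:3]/[CH:1]=[CH:9]\c1cccc(Cl)c1>>C[C@H:5]([CH:7]=[CH2:2])[C@H:9](c1cccc(Cl)c1)[CH:1]=[O:3]` are C9-C5, which forms, and O3-C2, which breaks. As drawn, from left to right, this step is a Claisen-type [3,3]-sigmatropic rearrangement of an allyl vinyl or allyl aryl ether, sulfide or amine.

What has to be known about the structures? Read along the reactant: the methyl group sits on C5, C5 is double-bonded to C7, C7 carries C2, C2 is joined to O3, O3 to C1, and C1 is double-bonded to C9, which bears the chlorophenyl group. In the product, C1-O3 rises to a double bond and C2-C7 rises to a double bond. C9-C1 drops to a single bond, and so does C7-C5. At the saddle point the reacting atoms form a ring of six atoms, and its shape is a boat.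

The saddle point and the minima on both sides were optimised at B3LYP-D3(BJ)/def2-SVP, and every other level is a single point on those geometries. Two questions remain open. How high is the barrier at each level, and what is the reaction energy at each?

For the energies, the level is B3LYP-D3(BJ)/def2-SVP in the gas phase, the energies are given in electronic energy and a barrier is counted from the reactant at its lowest located minimum, unless something else is named. The geometry's own level gives a 26.5 kcal/mol barrier at B3LYP-D3(BJ)/def2-SVP in the gas phase, in electronic energy, above the reactant at its lowest located minimum. What comes of a change of basis set alone? On those same geometries the calculation returns a 24.7 kcal/mol barrier at B3LYP-D3(BJ)/6-31G(d)//B3LYP-D3(BJ)/def2-SVP in the gas phase, in electronic energy, above the reactant at its lowest located minimum. And with another functional on that same basis set? The calculation now has a 35.4 kcal/mol barrier at M06-2X/6-31G(d)//B3LYP-D3(BJ)/def2-SVP in the gas phase, in electronic energy, above the reactant at its lowest located minimum. A third functional with a third basis set remains to be checked, and it gives a 33.9 kcal/mol barrier at ωB97M-V/def2-TZVP//B3LYP-D3(BJ)/def2-SVP in the gas phase, in electronic energy, above the reactant at its lowest located minimum.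

Now the far end of the path, where the product has formed. The geometry's own level gives a -10.6 kcal/mol reaction energy at B3LYP-D3(BJ)/def2-SVP in the gas phase, in electronic energy, between the reactant and the product, each at its lowest located minimum. With the change of basis set, the calculation has a -11.7 kcal/mol reaction energy at B3LYP-D3(BJ)/6-31G(d)//B3LYP-D3(BJ)/def2-SVP in the gas phase, in electronic energy, between the reactant and the product, each at its lowest located minimum. The next level brings a -12.2 kcal/mol reaction energy at M06-2X/6-31G(d)//B3LYP-D3(BJ)/def2-SVP in the gas phase, in electronic energy, between the reactant and the product, each at its lowest located minimum. The third functional and third basis set give a -14.1 kcal/mol reaction energy at ωB97M-V/def2-TZVP//B3LYP-D3(BJ)/def2-SVP in the gas phase, in electronic energy, between the reactant and the product, each at its lowest located minimum.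

A sceptic still wants each difference in the barrier stated against the level of the geometry, and in the same order. Going from B3LYP-D3(BJ)/def2-SVP to B3LYP-D3(BJ)/6-31G(d)//B3LYP-D3(BJ)/def2-SVP, in electronic energy in the gas phase, lowers the barrier, counted from the reactant at its lowest located minimum, by 1.8 kcal/mol. For the next level, going from B3LYP-D3(BJ)/def2-SVP to M06-2X/6-31G(d)//B3LYP-D3(BJ)/def2-SVP, in electronic energy in the gas phase, raises the barrier, counted from the reactant at its lowest located minimum, by 8.9 kcal/mol. Finally, going from B3LYP-D3(BJ)/def2-SVP to ωB97M-V/def2-TZVP//B3LYP-D3(BJ)/def2-SVP, in electronic energy in the gas phase, raises the barrier, counted from the reactant at its lowest located minimum, by 7.4 kcal/mol.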